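The reaction as drawn is `c1(C)noc(-c2sc(nc2[CH:7]=[O:9])-c2ccc(Cl)cc2)n1.c1(N2N=C3CCCN3[C:5]2)ccccc1.CO>>c1(-[n+]2[c:5](n3c(CCC3)n2)[C@H:7]([O-:9])c2nc(sc2-c2onc(C)n2)-c2ccc(Cl)cc2)ccccc1.CO`. In the substrate, C7 is an aldehyde carbon: it carries one hydrogen, is doubly bonded to O9 and stands on a thiazole ring. The ring carbon bearing C7 has the ring nitrogen on one neighbouring position and, on the other, the carbon that bears the methyl-substituted oxadiazole. A chlorophenyl group stands on the thiazole carbon between sulfur and nitrogen. In the phenyltriazolylidene, C5 is the carbene carbon, bonded to two ring nitrogens. One of these nitrogens bears the phenyl group, and the other belongs also to a fused ring with three methylene groups. Methanol is drawn unchanged on both sides. Between the two sides, C7-C5 forms and C7-O9 drops to a single bond. The product carries a formal negative charge on O9 and a formal positive charge on the nitrogen bearing the phenyl group. As drawn, the step is an addition of an N-heterocyclic carbene to an aldehyde, with methanol beside the oxygen. How long is the new bond at the transition state, how much bonding does it show there, and how much double-bond character does the carbonyl group keep? For these questions on bonding, the Wiberg bond orders are those of GFN2-xTB. The saddle point shows C7-C5 of length 2.07 Å in the transition structure and a C7-C5 bond order of 0.38. The carbonyl group of the substrate appears there with a C7-O9 bond order of 1.58. The finished bond has C7-C5 at 1.54 Å at the path's end. What is the barrier, and where do the two sides of the step lie in energy? For the answer, gas-phase electronic energy is meant, counted from the starting minimum; at the start of the path the molecules form a single complex. The neural network potential OrbMol v2 gave the geometries and energies. The potential was trained to match ωB97M-V with def2-TZVPD. A small network trained on similar steps at the potential's target DFT level corrected the electronic energies. The calculation gives the step a barrier that comes to 5.4 kcal/mol. Its balance comes out as an energy change of -5.3 kcal/mol, from the first minimum to the last, the products lying together as one complex. The start is one located arrangement of the partners, in one conformer, which need not be the lowest. The drawing leaves out a hydrogen bond from a hydroxyl hydrogen of the methanol to O9, present at all three points.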